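How do I read this boron compound's step, and how high is its barrier?

Start with what the drawing shows: `CC/[CH:6]=[CH:8]\[CH2:4][B:2](C)C>>CC[C@@H:6]([CH:8]=[CH2:4])[B:2](C)C`. The step drawn here, read from left to right, is a 1,3-borotropic shift of an allylboron compound.

Look at the left-hand structure, at the groups that sit on or next to the reacting atoms. B2 carries two methyl groups, and its third bond goes to C4, a methylene carbon. C4 is joined to C8, a carbon bearing one hydrogen, and C8 is joined by the double bond to C6. C6 also bears one hydrogen, and its remaining substituent is an ethyl group. As drawn, the ethyl group and C4 stand on the same side of that double bond. Boron has three bonds to carbon in the drawing, and the structure carries no formal charge. So the reacting atoms are boron and a row of three carbons: C4, C8 and C6. The two methyl groups on B2 and the ethyl group on C6 take part in none of the changes, and each is drawn the same way on both sides.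

Now go through the changes label by label. One bond to boron forms, one bond to boron breaks, and two carbon-carbon bonds change their order. B2-C6 forms, a new bond from boron to the other end of the three-carbon row. B2-C4 breaks in the same step. C4-C8 rises to a double bond, and C8-C6 drops to a single bond.

The product is `[CH2:4]=[CH:8][C@H:6](CC)[B:2](C)C`, an isomer of the reactant. C4 is now a methylene end, doubly bonded to C8 in a vinyl group, and C6 is a saturated carbon that bears boron, the ethyl group, C8 and one hydrogen. That carbon is a stereocentre, drawn in one configuration.

Both barriers count from the reactant at its lowest located minimum, at B3LYP-D3(BJ)/def2-SVP, with geometries and harmonic frequencies of that level, as an ideal gas at 298.15 K and 1 atm; in this class one molecule passes through the saddle point. From electronic to Gibbs free energy a barrier adds three changes: zero-point energy, thermal enthalpy, and entropy times minus the temperature. This reaction's barrier: 16.9 kcal/mol in electronic energy, 19.9 kcal/mol in free energy; the correction is +3.0 kcal/mol. By itself the entropy term is +3.1 kcal/mol: on one molecule's way to the saddle point, translation and nearly all rotation stay as they were. In the 131 reactions counted for this class the median correction is +2.8 kcal/mol, four in five from +1.4 kcal/mol to +4.1 kcal/mol; here it lies inside that range. Among these reactions a correction of +2.8 kcal/mol brought the electronic barrier to the one in free energy, within a margin of 1.4 kcal/mol, in at least four cases in five. Here: 16.9 kcal/mol plus 2.8 kcal/mol makes 19.7 kcal/mol, against 19.9 kcal/mol computed: 0.2 kcal/mol apart, inside the margin.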